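At the reactant end of the path a synthetic chemist has two molecules on the page, the alkyne `Cl[C:3]#[CH:5]` and the boron compound `C[B:8](Cl)[Cl:2]`. Written out, the step is `Cl[C:3]#[CH:5].C[B:8](Cl)[Cl:2]>>C[B:8](Cl)/[C:3](Cl)=[CH:5]\[Cl:2]`. As drawn, from left to right, this step is a haloboration of an alkyne, boron and the halogen adding to one side over four centres.

Start with what is bonded to what. C3 carries a chlorine atom and is joined by a triple bond to C5, which carries the one hydrogen of the alkyne. B8 carries a methyl group and two chlorine atoms, and one of those two is labelled Cl2. Now read the two sides against each other. C3-B8 forms, C5-Cl2 forms and B8-Cl2 breaks, so Cl2 moves from B8 to C5 and B8 ends up on C3. C3-C5 is drawn triple on the left and double on the right. The methyl group and the other chlorine stay on B8, the chlorine on C3 stays on C3, and the hydrogen stays on C5. In the product as drawn, B8 and Cl2 stand on the same side of the C3-C5 double bond. Two things stay open from the drawing alone: where the top of the climb lies, and whether these bonds change together or one after the other.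

For the numbers that come, energies are given in electronic energy at B3LYP-D3(BJ)/def2-SVP in the gas phase, unless something else is named, and a barrier is counted from the complex of the two partners. For the bonds, by bond order is meant the Wiberg bond order in the IAO basis, by charge the IAO charge.

Take B8, C3, C5 and Cl2, the atoms whose bonds the drawing changes: once 25% of the stretch of the path in which the bonds change lies behind, the electronic energy at B3LYP-D3(BJ)/def2-SVP in the gas phase has come to 22.9 kcal/mol above the complex of the two partners; C3-B8 measures 1.86 Å (bond order 0.44), C5-Cl2 measures 2.56 Å (0.10), B8-Cl2 measures 1.90 Å (0.87).

Where does the transition state lie? The transition state comes at 31% of the stretch of the path in which the bonds change. Judged by how far the bond changes have come at the transition state, 38% on average (under 40% early, over 60% late), the transition state is early; the per cent of the stretch says where it lies on the way, which is another measure.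

How high is that point? The calculation gives a 23.7 kcal/mol barrier above the complex of the two partners, in electronic energy at B3LYP-D3(BJ)/def2-SVP in the gas phase. Beside it stands a 26.0 kcal/mol barrier above the complex of the two partners, in electronic energy at ωB97M-V/def2-TZVP//B3LYP-D3(BJ)/def2-SVP in the gas phase.

Do the bonds change together or one after the other? Along the path C5-Cl2 and B8-Cl2 change together. Bond by bond, C3-B8 has made half of its change by 27% of the stretch of the path in which the bonds change, C5-Cl2 has made half of its change by 43% of that stretch, and B8-Cl2 has made half of its change by 45% of that stretch. The path runs in one stage.

How does C3-B8 stand beside the other two bonds at the saddle point? At the transition state, C5-Cl2 is less advanced than C3-B8, and at the transition state, C3-B8 is further along than B8-Cl2.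

C5 and B8 are the atoms to look at next: once 76% of the stretch of the path in which the bonds change lies behind, the electronic energy at B3LYP-D3(BJ)/def2-SVP in the gas phase has come to 6.0 kcal/mol below the complex of the two partners; C3-B8 measures 1.56 Å (bond order 0.92), C5-Cl2 measures 1.81 Å (0.96), B8-Cl2 measures 2.45 Å (0.21). From the point at 76% of that stretch the energy has 12.1 kcal/mol yet to fall to the minimum at the product end of the path. For the step as a whole the calculation gives a -18.1 kcal/mol reaction energy between the minima at the two ends of the path, in electronic energy at B3LYP-D3(BJ)/def2-SVP in the gas phase.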